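Both reactions join the same aldehyde, `O=Cc1ncco1`, to a five-membered ring diene through the same two new bonds, drawn here for the methyl member: `C[C:2]1=[CH:7][CH:9]=[CH:3]C1.c1coc([CH:8]=[O:4])n1>>C[C@@:2]12C[C@@H:3]([CH:9]=[CH:7]1)[C@H:8](c1ncco1)[O:4]2`. C3-C8 forms between a ring carbon and the carbonyl carbon, and C2-O4 forms between a second ring carbon and the carbonyl oxygen. In the same step, C8-O4 drops to a single bond, C3-C9 and C7-C2 drop to single bonds, and C9-C7 rises to a double bond.

What differs is one group on C2: the methyl member starts from `C[C:2]1=[CH:7][CH:9]=[CH:3]C1`, the methoxy member from `CO[C:2]1=[CH:7][CH:9]=[CH:3]C1`. The varied group therefore sits directly on an atom that gains a bond. Two questions are open. How high is the barrier with each group? And what happens at C2, at O4 and along the two new bonds at each transition state?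

For the energies below, unless something else is named, an energy here is an electronic energy at ωB97M-V/def2-TZVP on geometries from B3LYP-D3(BJ)/def2-SVP in the gas phase and a barrier is counted from the separated molecules. Each member's transition state is the exo one; the endo paths are not compared here. In the calculation, going from the methyl member to the methoxy member lowers the barrier in electronic energy above the separated molecules at ωB97M-V/def2-TZVP//B3LYP-D3(BJ)/def2-SVP in the gas phase by 4.3 kcal/mol, from 14.6 kcal/mol to 10.3 kcal/mol.

Turning to the transition states, charges are IAO charges and bond orders are Wiberg bond orders in the IAO basis, at B3LYP-D3(BJ)/def2-SVP. The varied group stands at one end of C2-O4, and the partner bond in the ring closure is C3-C8. How do these two bonds stand in the methoxy member? There, C3-C8 is further along than C2-O4 at the transition state of the methoxy member. The balance between the two bonds can be set side by side for both members: the synchronicity at the transition state of the methyl member, 0.87, is larger than that at the transition state of the methoxy member, 0.71. At C2 itself, the charge on C2 at the transition state of the methyl member, 0.18 e, is more negative than that at the transition state of the methoxy member, 0.33 e. On the remaining measures at the reacting atoms, the two members are about the same in the mean share of their change in bond order that the two forming bonds have made, the charge on C3 and the charge on C8, all at the transition state. As for the position along the path, the transition state is central in both members.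

At the product end of the step, the reaction energy in electronic energy between the separate, relaxed molecules of the two sides at ωB97M-V/def2-TZVP//B3LYP-D3(BJ)/def2-SVP in the gas phase for the methyl member, -15.3 kcal/mol, and that for the methoxy member, -15.7 kcal/mol, are about the same. A second pair of computed barriers stands beside the first: the barrier in electronic energy above the separated molecules at B3LYP-D3(BJ)/def2-SVP in the gas phase for the methoxy member, 7.3 kcal/mol, is lower than that for the methyl member, 12.0 kcal/mol.

The oxygen O4 remains, the other end of C2-O4: the charge on O4 at the transition state of the methoxy member, -0.51 e, is more negative than that at the transition state of the methyl member, -0.47 e. Does the barrier go along with the charge on O4?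

In this pair the lower barrier in electronic energy above the separated molecules at ωB97M-V/def2-TZVP//B3LYP-D3(BJ)/def2-SVP in the gas phase goes with the more negative charge on O4 at the transition state.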